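The forecaster had only the drawn structures and the list of bonds that change. It had no energy, no length and no view of the transition state. The step in question is `C[CH:5]([N:4]1[O:3][CH2:1]1)[CH3:7]>>C/[CH:5]=[N:4]/[CH3:7].[O:3]=[CH2:1]`. On the left, N4 is part of a three-membered ring with C1 and O3, and it also carries C5, the middle carbon of an isopropyl group. C7 is one of the two methyl carbons on C5. On the right stand two separate molecules: formaldehyde, made from C1 and O3, and an imine in which N4 holds both C5 and C7. Reading the labels, C7-N4 forms, while C5-C7, C1-N4 and N4-O3 break. C5-N4 rises to a double bond, and C1-O3 rises to a double bond as well. The net result for a synthetic chemist is simple: the ring is gone, and a methyl group has moved from carbon to nitrogen.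

The forecaster reasoned that C1 and O3 would leave together as formaldehyde. It reasoned that N4 would be left short of electrons. The forecaster expected C7 to rescue that nitrogen by moving over from C5. The forecaster argued that losing two ring bonds to nitrogen at once would cost a great deal. It judged methyl to be a poor migrating group, lacking a lone pair or pi system to stabilize a bridged geometry. The forecaster thought the secondary carbon C5 would give some help by carrying cationic character during the shift. The forecaster concluded that the costs would outweigh the help in setting the barrier. The forecaster pictured C7 bridged roughly midway between C5 and N4. It expected C7-N4 to remain longer than a formed bond. It expected C1-N4 to be stretched as formaldehyde separated. The forecaster concluded that the transition state would be central, with bond making and bond breaking both partly advanced.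

Now to the calculation. The level is ωB97M-V/def2-TZVP//B3LYP-D3(BJ)/def2-SVP in the gas phase and the energies are given in electronic energy, unless something else is named; a barrier is counted from the minimum at the reactant end of the path. Getting over the saddle point takes a barrier of 56.6 kcal/mol in electronic energy above the minimum at the reactant end of the path at ωB97M-V/def2-TZVP//B3LYP-D3(BJ)/def2-SVP in the gas phase. The blind forecast of 52.0 kcal/mol for the barrier in electronic energy above the minimum at the reactant end of the path at ωB97M-V/def2-TZVP//B3LYP-D3(BJ)/def2-SVP in the gas phase was 4.6 kcal/mol too low. The energy balance of the step is a reaction energy of -26.1 kcal/mol in electronic energy between the minima at the two ends of the path at ωB97M-V/def2-TZVP//B3LYP-D3(BJ)/def2-SVP in the gas phase.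

Next come the bonds themselves, beginning with the one that forms. As a yardstick, the imine has C7-N4 at 1.44 Å at the product end of the path. The saddle point has C7-N4 at 1.79 Å at the transition state. The forecast of 2.15 Å for C7-N4 was 0.36 Å too long. The bond that the methyl group leaves shows C5-C7 at 1.53 Å at the reactant end of the path and C5-C7 at 1.81 Å at the transition state. The ring bond to C1 shows C1-N4 at 1.42 Å at the reactant end of the path and C1-N4 at 1.62 Å at the transition state. The forecast of 2.05 Å for C1-N4 was 0.43 Å too long. The other ring bond, the one to O3, shows N4-O3 at 1.48 Å at the reactant end of the path and N4-O3 at 2.24 Å at the transition state.

A second measure comes next. Bond orders are Wiberg bond orders in the IAO basis and charges are IAO charges, at B3LYP-D3(BJ)/def2-SVP. The two bonds of the methyl shift stand at C7-N4 with a bond order of 0.49 at the transition state and C5-C7 with a bond order of 0.52. C7-N4 stands at 47% of its change in bond order, and C5-C7 stands at 49% of its change in bond order. Along the path C5-C7 and C7-N4 change together. Turning to the ring, the bond order of N4-O3 at the transition state, 0.24, is smaller than that of C1-N4, 0.71. N4-O3 stands at 77% of its change in bond order at the transition state, while C1-N4 stands at 31% of its change in bond order. Along the path N4-O3 changes before C1-N4. The saddle point also shows C5-N4 with a bond order of 1.34 at the transition state and C1-O3 with a bond order of 1.35. The path has a single stage, with a synchronicity of 0.83 at the transition state. On average the four forming and breaking bonds stand at 51% of their change in bond order at the transition state. The blind forecast that the transition state would be central holds: the transition state is central.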